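The triple bond of `[CH:1]#[C:6]CC=O` stands at the end of a short chain. C1, the outer carbon of that bond, carries a single hydrogen and no other group. C6, the inner carbon, carries a methylene group, and that methylene carbon carries the aldehyde group. The aldehyde carbon therefore stands two bonds away from C6, and neither carbon of the triple bond carries the aldehyde group itself. With its labels the molecule is drawn as `O=CC[C:6]#[CH:1]`.

The other partner is diimide, `N=N`, drawn with its labels as `[NH:5]=[NH:7]`. It has two nitrogens, N5 and N7, joined by a double bond, with H5 on N5 and H7 on N7. It carries no other group, so the two hydrogens are all that it has to hand over.

The whole change is drawn as `[NH:5]=[NH:7].O=CC[C:6]#[CH:1]>>O=CC[CH:6]=[CH2:1].[N:5]#[N:7]`. In this one step H5 moves from N5 to C1 and H7 moves from N7 to C6: the bonds H5-N5 and N7-H7 break, and the bonds H5-C1 and H7-C6 form. C1-C6 drops to a double bond. N5-N7 rises to a triple bond, and the two nitrogens leave as dinitrogen, `N#N`.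

The other product is `[CH2:1]=[CH:6]CC=O`. C1 is now a methylene end with two hydrogens, the one it had and the former H5. C6 carries the former H7 and keeps its methylene group. The aldehyde group stays on that methylene carbon, and none of its bonds changes. One methylene carbon still separates the aldehyde group from the carbon-carbon multiple bond, which is now a double bond at the end of the chain.

A card of this reaction's class is counted over 43 reactions that we have computed ourselves, each with a path that joins its two ends; each is, as drawn, a diimide reduction of an alkyne; all of them pair diimide in its cis form with ethyne or another terminal alkyne. At ωB97M-V/def2-TZVP//B3LYP-D3(BJ)/def2-SVP in the gas phase, all energies are electronic; a barrier counts from the separated molecules. On the card the middle eight tenths of the barriers run from 2.1 kcal/mol to 3.9 kcal/mol, around a median of 3.4 kcal/mol. Tried on its own members, each left out in turn, the median of the others misses the calculated barrier by 0.6 kcal/mol on the mean; 95% of these estimates lie within two kcal/mol. Made without this reaction, the estimate is 3.4 kcal/mol. Its calculated barrier is 3.7 kcal/mol. Among the card's barriers this one lies inside the span that holds eight of ten. The estimate is 0.3 kcal/mol too low; this miss is about as large as the card's mean error, 0.6 kcal/mol. At the saddle point, for H5-C1 eight of ten of the card's reactions have 1.67 Å to 1.75 Å, the card estimates 1.72 Å, and the calculation gives 1.73 Å; for H7-C6 eight of ten of the card's reactions have 1.72 Å to 1.78 Å, the card estimates 1.75 Å, and the calculation gives 1.74 Å; for H5-N5 eight of ten of the card's reactions have 1.11 Å to 1.13 Å, the card estimates 1.11 Å, and the calculation gives 1.11 Å; for N7-H7 eight of ten of the card's reactions have 1.10 Å to 1.11 Å, the card estimates 1.11 Å, and the calculation gives 1.11 Å. The saddle point is early, judged by how far the bond changes have come.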